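Take the step as drawn, `C[Si](C)(C)[C:4](=[CH2:1])[CH2:8][S@:7](C)=[O:3]>>C[Si](C)(C)[C:4]([CH2:1][O:3][S:7]C)=[CH2:8]`, and ask what sits on its reacting atoms. C4 carries the trimethylsilyl group, a double bond to the methylene end C1 and a single bond to the methylene carbon C8. C8 is bonded to the sulfur S7, and S7 bears a methyl group and the oxygen O3. On the right-hand side, O3 is bonded to both C1 and S7, and the double bond stands between C4 and C8. So C1-O3 forms and C8-S7 breaks. The drawing also shows that C4-C8 rises to a double bond, C1-C4 drops to a single bond and S7-O3 drops to a single bond. At the transition state the reacting atoms form a ring of five atoms.

The step drawn here, read from left to right, is a [2,3]-sigmatropic rearrangement of an allylic sulfoxide or selenoxide (the Mislow-Evans type).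

What the drawing cannot say is how high the saddle point lies. A barrier is a difference, and both of its ends have to be named before it means anything. From what zero is it counted? Does the number stay put when the level changes and the geometries do not? And where does the step end?

The terms of the count come before any number: energies are given in electronic energy at ωB97M-V/def2-TZVP//B3LYP-D3(BJ)/def2-SVP in the gas phase, unless something else is named, and a barrier is counted from the reactant at its lowest located minimum. For this saddle point the calculation finds a barrier in electronic energy above the reactant at its lowest located minimum at ωB97M-V/def2-TZVP//B3LYP-D3(BJ)/def2-SVP in the gas phase that comes to 27.2 kcal/mol.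

What does that number rest on? On a chosen zero, for one thing. The path has a minimum at its reactant end, and that minimum is a starting point of its own. Counted from there, the same saddle point has a barrier in electronic energy above the minimum at the reactant end of the path at ωB97M-V/def2-TZVP//B3LYP-D3(BJ)/def2-SVP in the gas phase that comes to 24.7 kcal/mol.

The next thing to test is the level. What does the calculation give when the structures stay as they are? The barrier in electronic energy above the reactant at its lowest located minimum in the gas phase, always with the saddle point and the minima on both sides as optimised at B3LYP-D3(BJ)/def2-SVP, comes to 16.0 kcal/mol at B3LYP-D3(BJ)/def2-SVP, 17.8 kcal/mol at B3LYP/6-31G(d), 21.0 kcal/mol at B3LYP-D3(BJ)/def2-TZVP, 21.8 kcal/mol at M06-2X/6-311+G(d,p) and 27.2 kcal/mol at ωB97M-V/def2-TZVP.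

How large is each move away from the level of the geometries? In the first comparison, set against B3LYP-D3(BJ)/def2-SVP, B3LYP/6-31G(d)//B3LYP-D3(BJ)/def2-SVP raises the barrier, counted from the reactant at its lowest located minimum, by 1.8 kcal/mol, both in electronic energy in the gas phase. In the second, set against B3LYP-D3(BJ)/def2-SVP, B3LYP-D3(BJ)/def2-TZVP//B3LYP-D3(BJ)/def2-SVP raises the barrier, counted from the reactant at its lowest located minimum, by 5.0 kcal/mol, both in electronic energy in the gas phase. In the third, set against B3LYP-D3(BJ)/def2-SVP, M06-2X/6-311+G(d,p)//B3LYP-D3(BJ)/def2-SVP raises the barrier, counted from the reactant at its lowest located minimum, by 5.8 kcal/mol, both in electronic energy in the gas phase.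

Where, then, does the step lead? The path ends with a reaction energy of -10.7 kcal/mol in electronic energy between the minima at the two ends of the path at B3LYP-D3(BJ)/def2-SVP in the gas phase. The step closes with a reaction energy of -0.4 kcal/mol in electronic energy between the minima at the two ends of the path at ωB97M-V/def2-TZVP//B3LYP-D3(BJ)/def2-SVP in the gas phase. In solution an allylic sulfoxide is as a rule more stable than its sulfenate, so that rearrangement usually runs slightly uphill.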